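Of the reacting atoms in `COc1ccccc1[C:3]1=[CH:1][CH:6]=[CH:8][CH2:4][S:5]1>>COc1ccccc1[C:3](/[CH:1]=[CH:6]\[CH:8]=[CH2:4])=[S:5]`, C3 bears an aryl ring with a methoxy group ortho to the point of attachment and no hydrogen, while C4 bears two hydrogens. As drawn, from left to right, this step is a six-electron ring opening of a 2H-thiopyran, in which the bond from sulfur to the saturated ring carbon breaks, to an open-chain thiocarbonyl compound with a cis middle double bond. The reactant is a six-membered ring that holds one sulfur atom and five carbon atoms. In it S5 is singly bonded to C3 and to C4, and the double bonds are drawn at C1-C3 and C8-C6. The product is an open-chain thioketone: C3 holds the aryl ring, S5 and a chain of four carbons, C1, C6, C8 and C4, with a methylene end at C4. On the product side S5-C4 is gone, and no pair of atoms that was unbonded in the reactant is joined. S5-C3 rises to a double bond, C4-C8 rises to a double bond and C6-C1 rises to a double bond. C8-C6 drops to a single bond and C1-C3 drops to a single bond. S5 is left with C3 as its one bonding partner, and C4 with C8 as its one partner among the heavy atoms. Each reaction energy is taken between the reactant and the product, each at its lowest located minimum; one set of geometries, optimised at B3LYP-D3(BJ)/def2-SVP, serves both levels; electronic energies in the gas phase are used throughout. For this step the calculation gives a reaction energy of 18.1 kcal/mol at M06-2X/def2-TZVP and of 18.7 kcal/mol at ωB97M-V/def2-TZVP: the reaction energy shifts by +0.6 kcal/mol. For this class (290 counted steps), the shift has a median of +1.4 kcal/mol, eight of ten from +0.8 kcal/mol to +1.7 kcal/mol; this step is among those counted and lies under that span. With a further step of this class in hand, the estimate of the reaction energy at ωB97M-V/def2-TZVP is the value at M06-2X/def2-TZVP plus 1.4 kcal/mol, give or take 0.6 kcal/mol, that span's farthest reach from its median; it is the shift's spread that the margin measures: how near either level comes to the true value is another matter. Worked on this step, 18.1 kcal/mol plus 1.4 kcal/mol makes 19.5 kcal/mol; the value computed at ωB97M-V/def2-TZVP is 18.7 kcal/mol; the difference, 0.8 kcal/mol, is outside the margin.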